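The bonds to be made and broken in `C[C:2](=[C:9]=N)[C:4](=O)[CH2:1]C>>[H]/N=[C:9]1\[C:4](=O)[C:2]1(C)[CH2:1]C` are these: C1-C2 and C4-C9 form, and C1-C4 breaks. Steps of two public data sets, computed anew, with the same pattern of forming, breaking and order-changing bonds between the same elements make up its class.

What is the starting molecule? It is an open chain with no ring, a ketenimine joined to a ketone. C9 stands between two double bonds: one runs to C2, the other to the nitrogen, and that nitrogen carries one hydrogen. C2 bears a methyl group and is bonded to C4. C4 is the carbonyl carbon, double-bonded to oxygen, and its remaining bond goes to C1. C1 is a methylene carbon that carries a methyl group, which makes an ethyl group on C4.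

What happens to that ethyl group? C1-C4 breaks and C1-C2 forms, and the ethyl group passes from the carbonyl carbon to C2. C1 stays a methylene carbon with its methyl group.

What happens at C9? C4-C9 forms, and C2-C9 drops to a single bond. The double bond from C9 to the nitrogen stands on both sides of the arrow, and the nitrogen keeps its hydrogen. C2 and C4 are bonded on both sides as well.

Which atoms take part at the saddle point? C1, C2, C4 and C9 are the reacting atoms, and at the saddle point they form a ring of four atoms.

What is new in the product? It holds a three-membered carbon ring, a cyclopropanone. The ring atoms are C2, C4 and C9. C2 now bears the methyl group and the ethyl group, C4 its carbonyl oxygen, and C9 the imine nitrogen with its hydrogen.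

The geometries come from B3LYP-D3(BJ)/def2-SVP; the barriers, electronic energies in the gas phase, count from the minimum at the reactant end of the path. This step's barrier reads 95.7 kcal/mol at B3LYP/def2-SVP and 94.9 kcal/mol at B3LYP-D3(BJ)/def2-SVP, a move by -0.8 kcal/mol. For that change the class's median is -0.5 kcal/mol over 256 steps computed alike; eight of ten lie between -1.8 kcal/mol and +0.2 kcal/mol; this step lies inside that span. Between B3LYP/def2-SVP and B3LYP-D3(BJ)/def2-SVP the class's median move is small, -0.5 kcal/mol: on a next step of this class computed alike it is the allowance that counts: 1.3 kcal/mol around the barrier at B3LYP/def2-SVP with the median added, as in eight of ten or more of these steps. This step's own sum, 95.2 kcal/mol, misses its barrier at B3LYP-D3(BJ)/def2-SVP by 0.3 kcal/mol: within the allowance; with nothing added the two barriers lie 0.8 kcal/mol apart; this step is itself among the 256 steps counted.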